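`CC(C)c1ccc(/[N:2]=[C:6](\C)[N:5]=[N+:7]=[N-:3])cc1`

Look for the bond to be made, N2-N3, and for the bonds to be broken in this reaction: `CC(C)c1ccc(/[N:2]=[C:6](\C)[N:5]=[N+:7]=[N-:3])cc1>>CC(C)c1ccc(-[n:2]2[c:6](C)[n:5][n:7][n:3]2)cc1`. The step drawn here, read from left to right, is an azide-tetrazole ring closure.

What is the reactant? Start at the benzene ring, which carries an isopropyl group at one end and, in the para position, the nitrogen N2. N2 stands in a double bond to C6, and it bears nothing besides the aryl group and C6. C6 carries a methyl group and the nitrogen N5. From N5 runs the azide chain, N5, N7, N3, drawn with two double bonds, a formal plus charge on N7 and a formal minus charge on N3. Where are the two ends that have to meet? One is N2, the other is N3, the end atom of the chain. N2-N3 forms, and it is the one bond that forms here. Does any bond break outright? None does: every atom keeps the neighbours it had. Now write the product with alternating bonds, and you can read off the rest. N2-C6 and N5-N7 drop to single bonds and C6-N5 rises to a double bond, while N7-N3 stands as a double bond on both sides of that drawing. What is new in the product? You get a five-membered ring of four nitrogens and one carbon, and the formal charges are gone. N2 now bears the aryl group, C6 and N3, and C6 keeps its methyl group.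

Both barriers are electronic energies in the gas phase, counted from the reactant at its lowest located minimum, on geometries from B3LYP-D3(BJ)/def2-SVP. This step's barrier is 13.9 kcal/mol at B3LYP-D3(BJ)/def2-SVP and 14.6 kcal/mol at ωB97M-V/def2-TZVP: it moves by +0.7 kcal/mol. Its class, 355 steps computed alike, has a median of -0.4 kcal/mol for that change, with eight of ten from -1.0 kcal/mol to +0.8 kcal/mol: this step lies inside that span. The class's median move, -0.4 kcal/mol, is small: what counts on a next step of this class computed alike is the allowance: the barrier at B3LYP-D3(BJ)/def2-SVP with the median added came within 1.2 kcal/mol of the barrier at ωB97M-V/def2-TZVP in eight of ten or more of these steps. For this step the sum is 13.5 kcal/mol and the barrier at ωB97M-V/def2-TZVP 14.6 kcal/mol: 1.1 kcal/mol apart, within the allowance.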